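`O=[C:9]=[CH:8]Cl.CC[CH:6]=[O:7]`

C8-C6, C9-O7, C8-C9 and C6-O7 are the four bonds at stake in `O=[C:9]=[CH:8]Cl.CC[CH:6]=[O:7]>>CC[C@H:6]1[C@@H:8](Cl)[C:9](=O)[O:7]1`. The step drawn here, read from left to right, is a [2+2] cycloaddition of a ketene with a carbonyl compound to a beta-lactone.

The ketene is `O=[C:9]=[CH:8]Cl`. Its central carbon C9 has no hydrogen and carries two double bonds, one to an unlabelled oxygen and one to C8. C8 carries one hydrogen and one chlorine atom. The carbonyl partner is the aldehyde `CC[CH:6]=[O:7]`, propanal: C6 carries one hydrogen and an ethyl group and is double-bonded to O7. Neither molecule has a ring, and neither has a formal charge as drawn.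

Two bonds form, and each joins the two molecules. C8-C6 is a new carbon-carbon bond, from the chlorine-bearing carbon of the ketene to the aldehyde carbon. C9-O7 is a new carbon-oxygen bond, from the central ketene carbon to the aldehyde oxygen. Nothing breaks outright as drawn. C8-C9 drops to a single bond, and C6-O7 drops to a single bond. The ketene's own carbon-oxygen double bond stands on both sides of the arrow, and the ethyl group and the chlorine stay on the carbons that carried them.

The product is `CC[C@H:6]1[C@@H:8](Cl)[C:9](=O)[O:7]1`, and what is new in it is a four-membered ring of C6, C8, C9 and O7. C6 and C8 are now stereocentres, with the configuration as drawn, and C9 is the carbonyl carbon of the ring.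

Counted from the separated molecules; in this class two molecules meet at the saddle point; all at B3LYP-D3(BJ)/def2-SVP, geometries and harmonic frequencies too, as ideal gases at 298.15 K and 1 atm each. The Gibbs free energy of activation is the electronic barrier plus the changes in zero-point energy and thermal enthalpy, plus the entropy term, which is minus the temperature times the change in entropy. In electronic energy 13.7 kcal/mol, in free energy 27.8 kcal/mol: this reaction's correction comes to +14.1 kcal/mol. The entropy term alone comes to +13.2 kcal/mol: at the saddle point two molecules move as one unit, and free motion has turned into vibration. Four in five of 380 counted reactions of the class show a correction from +13.6 kcal/mol to +15.1 kcal/mol, median +14.2 kcal/mol; here it lies inside that range. What to try on a further reaction of the class: add 14.2 kcal/mol, allow a margin of 0.9 kcal/mol; at least four cases in five stayed inside that. This reaction's own sum, 27.9 kcal/mol, misses the computed 27.8 kcal/mol by 0.1 kcal/mol: inside the margin.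

How often such an estimate holds was counted on some computed cases of the class; for further cases it may hold less often.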